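Read the two reactants as drawn, the amino member `C[C:1](=[C:9](C)C)/[C:4](O)=[N:8]/N` and the hydrogen member `[H]/[N:8]=[C:4](\O)[C:1](C)=[C:9](C)C`. Both hold a chain of four reacting atoms, N8, C4, C1 and C9. C4 bears a hydroxyl group, C1 bears one methyl group, and C9 bears two methyl groups. The products are `C[C:1]1=[C:4](O)[N:8](N)[C:9]1(C)C` and `C[C:1]1=[C:4](O)[NH:8][C:9]1(C)C`. A ring of four atoms closes in each. C9-N8 forms. C1-C9 drops to a single bond, C4-C1 rises to a double bond, and C4-N8 drops to a single bond.

The one change between the two sits on N8, an atom that takes on the new bond. In one member N8 carries an amino group, in the other a hydrogen atom. All other groups on the reacting atoms are alike in both.

What would one make of this from the structures alone? The forecaster reasoned that the lone pair of the amino group conjugates with the carbon-nitrogen double bond of the open reactant and stabilises it. It reasoned that this help should be partly given up at the transition state, with repulsion between the two nitrogen lone pairs expected on top. The forecaster argued that the amino group needs room and would have to turn toward a carbon bearing two methyl groups. The forecaster thought that any added nucleophilic push from the amino group should count for little. The forecaster concluded that the hydrogen member should have the lower barrier, by a small gap.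

Now the energies, and a word on them: what follows is electronic energy at B3LYP-D3/TZVP in the gas phase wherever nothing else is named, with each barrier counted from the reactant as the data set optimised it on its own. The energies are the RGD1 data set's own, at B3LYP-D3/TZVP; the set assigned each saddle point to its reaction with a trained classifier and reports no path followed from any of them at a DFT level; bond orders and charges are ours, at B3LYP-D3(BJ)/def2-SVP on the data set's geometries. On the two barriers: the blind forecast that the hydrogen member would have the lower barrier does not hold: the barrier in electronic energy at B3LYP-D3/TZVP in the gas phase (above the reactant as the data set optimised it on its own) for the amino member, 41.7 kcal/mol, is lower than that for the hydrogen member, 50.2 kcal/mol. The calculation gives the difference directly: the barrier in electronic energy at B3LYP-D3/TZVP in the gas phase (above the reactant as the data set optimised it on its own) of the amino member lies 8.5 kcal/mol below that of the hydrogen member. On the size of the gap: the blind forecast of 2.0 kcal/mol for the gap by which the hydrogen member would lie below the other, both barriers taken in electronic energy at B3LYP-D3/TZVP in the gas phase (above the reactant as the data set optimised it on its own), came out 10.5 kcal/mol too large.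

Next, where each ring closure comes out in energy: the reaction energy in electronic energy at B3LYP-D3/TZVP in the gas phase (between the molecules of the two sides, each as the data set optimised it on its own) for the hydrogen member, 25.0 kcal/mol, and that for the amino member, 24.2 kcal/mol, are about the same.

Now the two transition states. A note on terms: by bond order is meant the Wiberg bond order in the IAO basis, by charge the IAO charge, at B3LYP-D3(BJ)/def2-SVP on the data set's geometries. The group that was changed stands on N8. The bond to ask about is C9-N8, and the calculation finds that the share of its change in bond order that C9-N8 has made at the transition state of the hydrogen member, 49%, and that at the transition state of the amino member, 48%, are about the same. On the position of the saddle point, the transition state is central in both members.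

Then the charges on the two atoms of the new bond. For the nitrogen that carries the varied group, the calculation finds that the charge on N8 at the transition state of the hydrogen member, -0.49 e, is more negative than that at the transition state of the amino member, -0.22 e. For its carbon partner, the calculation finds that the charge on C9 at the transition state of the hydrogen member, 0.22 e, is more positive than that at the transition state of the amino member, 0.13 e.

Does the charge on C9 at the transition state go along with the barrier here? In this pair the lower barrier in electronic energy at B3LYP-D3/TZVP in the gas phase goes with the less positive charge on C9 at the transition state.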